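Start with what you can read off the drawing. In `O=[C:7]=[CH:9]Cl` a chlorine sits on C9, and C9 is double-bonded to C7, which also carries an oxygen. In `COC(=O)[CH:8]=[O:2]` the ester group sits on C8, and C8 is double-bonded to O2. What has to happen? C9-C8 forms and C7-O2 forms. The product, `COC(=O)[C@@H]1OC(=O)[C@@H]1Cl`, holds a four-membered ring.

What would you expect from these structures alone? The forecaster reasoned that O2 would attack C7 while C9 would bond to C8. The forecaster expected the chlorine and the ester to pull the barrier down. It thought the s-trans arrangement would give up a small electrostatic stabilisation. It judged that this path should be demanding but accessible. The forecaster reasoned that turning two pi bonds into two sigma bonds should release energy, and that the four-membered ring should spend much of that gain.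

Let us fix our terms: energies are given in electronic energy at ωB97M-V/def2-TZVP//B3LYP-D3(BJ)/def2-SVP in the gas phase, unless something else is named, and a barrier is counted from the separated molecules. So how high is the barrier? The calculation finds a 17.0 kcal/mol barrier in electronic energy above the separated molecules at ωB97M-V/def2-TZVP//B3LYP-D3(BJ)/def2-SVP in the gas phase. On that climb, the blind forecast of 28.0 kcal/mol for the barrier in electronic energy above the separated molecules at ωB97M-V/def2-TZVP//B3LYP-D3(BJ)/def2-SVP in the gas phase came out 11.0 kcal/mol too high. And the whole reaction? It comes to a -40.4 kcal/mol reaction energy in electronic energy between the separate, relaxed molecules of the two sides at ωB97M-V/def2-TZVP//B3LYP-D3(BJ)/def2-SVP in the gas phase. The blind forecast of -22.0 kcal/mol for the reaction energy in electronic energy between the separate, relaxed molecules of the two sides at ωB97M-V/def2-TZVP//B3LYP-D3(BJ)/def2-SVP in the gas phase came out 18.4 kcal/mol too high.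

But which energy do you mean by "the barrier"? Zero-point energy is the energy of vibration that a molecule keeps even in its lowest state. With that term you have an 18.3 kcal/mol barrier in electronic energy with zero-point energy above the separated molecules at ωB97M-V/def2-TZVP//B3LYP-D3(BJ)/def2-SVP in the gas phase. Enthalpy gives a 17.7 kcal/mol barrier in enthalpy above the separated molecules at ωB97M-V/def2-TZVP//B3LYP-D3(BJ)/def2-SVP in the gas phase. Next comes a 30.7 kcal/mol barrier in free energy (harmonic, 1 atm) above the separated molecules at ωB97M-V/def2-TZVP//B3LYP-D3(BJ)/def2-SVP in the gas phase. Treat the low modes differently and you have a 31.5 kcal/mol barrier in free energy (low modes after Grimme, 1 atm) above the separated molecules at ωB97M-V/def2-TZVP//B3LYP-D3(BJ)/def2-SVP in the gas phase. Switch the standard state and the calculation places a 28.8 kcal/mol barrier in free energy (harmonic, 1 M) above the separated molecules at ωB97M-V/def2-TZVP//B3LYP-D3(BJ)/def2-SVP in the gas phase. With both choices made, you arrive at a 29.6 kcal/mol barrier in free energy (low modes after Grimme, 1 M) above the separated molecules at ωB97M-V/def2-TZVP//B3LYP-D3(BJ)/def2-SVP in the gas phase.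

What about the method? Take the electronic energy again: keeping the structures of the saddle point and of the minima on both sides as B3LYP-D3(BJ)/def2-SVP gave them, the barrier in electronic energy above the separated molecules in the gas phase is 11.2 kcal/mol at B3LYP-D3(BJ)/def2-SVP, 14.2 kcal/mol at B3LYP-D3(BJ)/def2-TZVP, 18.8 kcal/mol at ωB97X-D/6-311+G(d,p), 16.7 kcal/mol at ωB97X-D/def2-SVP and 17.0 kcal/mol at ωB97M-V/def2-TZVP. Step by step, going from B3LYP-D3(BJ)/def2-SVP to B3LYP-D3(BJ)/def2-TZVP//B3LYP-D3(BJ)/def2-SVP, in electronic energy in the gas phase, raises the barrier, counted from the separated molecules, by 3.0 kcal/mol. Changing the functional instead, going from B3LYP-D3(BJ)/def2-SVP to ωB97X-D/def2-SVP//B3LYP-D3(BJ)/def2-SVP, in electronic energy in the gas phase, raises the barrier, counted from the separated molecules, by 5.4 kcal/mol. And with the remaining basis, going from B3LYP-D3(BJ)/def2-SVP to ωB97X-D/6-311+G(d,p)//B3LYP-D3(BJ)/def2-SVP, in electronic energy in the gas phase, raises the barrier, counted from the separated molecules, by 7.6 kcal/mol.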